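In `C=C/[CH:8]=[N+:7](/C)[CH2-:6].C[C:5]#[C:2]CC#N>>C=C[C@H:8]1[N:7](C)[CH2:6][C:5](C)=[C:2]1CC#N`, a vinyl group and one hydrogen sit on C8, a methyl group sits on N7, and C6 is a methylene end with two hydrogens and no other group. In the partner, a methyl group sits on C5 and a cyanomethyl group on C2, which places the cyano group one methylene away from the reacting carbon. The molecule holding C8 is neutral overall with separated formal charges: N7 carries the positive charge and a double bond to C8, and C6 carries the negative charge. The other molecule is a nitrile with a carbon-carbon triple bond between C2 and C5. The carbon ends C8 and C6 add across that triple bond: C8-C2 forms at one end and C6-C5 at the other, C8-N7 drops to a single bond, and C2-C5 drops to a double bond. The product holds a new ring of five atoms. In it N7 and C6 carry no formal charge, C8 is a saturated stereocentre bearing one hydrogen, and C2 and C5 are the two carbons of the ring double bond. A card (the numbers of one class's reactions, counted together) of this reaction's class rests on 33 reactions that we have computed ourselves; each is, as drawn, a 1,3-dipolar cycloaddition of an azomethine ylide to an alkyne; they all pair an azomethine ylide with ethyne or a disubstituted alkyne; for each the path counted is the one that takes the dipole in the form with the group on its substituted carbon end trans to its N-methyl group. The level is ωB97M-V/def2-TZVP//B3LYP-D3(BJ)/def2-SVP in the gas phase, the energies are electronic, and a barrier counts from the separated molecules. Half of the card's barriers lie under 1.2 kcal/mol, half over it; the middle eight tenths reach from -4.0 kcal/mol to 3.3 kcal/mol. The card checks itself: one member is left out and estimated by the median of the rest, and so each in turn; the mean miss is 2.0 kcal/mol, and for 58% of the members the estimate comes within two kcal/mol. Made without this reaction, the estimate is 1.2 kcal/mol. -1.0 kcal/mol is the barrier from this reaction's own calculation. The minus sign means that the saddle point lies below the separated molecules, which first bind to a complex. Against the card's middle eight tenths this barrier lies inside the span. By 2.2 kcal/mol the estimate is too high: a miss about as large as the card's mean error, 2.0 kcal/mol. The card tells the two forming bonds by their length: in each of its reactions the shorter one and the longer one; at the saddle point, the shorter forming bond (C6-C5 here) spans 2.28 Å to 2.46 Å over the card's middle eight tenths, is estimated at 2.37 Å and calculated at 2.31 Å; the longer forming bond (C8-C2 here) spans 2.49 Å to 2.73 Å over the card's middle eight tenths, is estimated at 2.56 Å and calculated at 2.57 Å.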